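Take the drawing first, and trust nothing beyond it. In `COC(=O)[c:2]1[cH:6][cH:4]oc(=O)[cH:3]1` the ester group sits on C2, C3 lies between C2 and the lactone carbonyl carbon, and C4 carries the ring oxygen and is joined to C6. In `[CH:9]#[C:7]CO` C7 bears the hydroxymethyl group, while C9 bears only hydrogen. The step as drawn is `COC(=O)[c:2]1[cH:6][cH:4]oc(=O)[cH:3]1.OC[C:7]#[CH:9]>>COC(=O)[C:2]1=[CH:6][C@H:4]2OC(=O)[C@@H:3]1[C:7](CO)=[CH:9]2`. As drawn, from left to right, this step is a Diels-Alder reaction of a 2-pyrone with an alkyne. Two bonds form, C3-C7 and C4-C9, and C2-C6 rises to a double bond, while C2-C3 and C4-C6 drop to single bonds and C7-C9 drops from a triple to a double bond.

What would one dare to say from the structures alone? The forecaster reasoned that the path would run in one stage, with no intermediate on the way. It argued that the pyrone would be a reluctant diene, with the lactone and the ester group depleting both of its ends. It reasoned that the ring would have to give up its stabilisation along the path. It argued that an alkyne with only a hydroxymethyl group would be a reluctant partner too. The forecaster expected a barrier above that of an activated alkene. The forecaster thought that the pairing of C4 with the unsubstituted C9 would be the natural one. It expected C3-C7 to lag, with the lactone carbonyl and the ester-bearing C2 next to C3 and the hydroxymethyl group on C7. The forecaster concluded that the costly barrier and the lost ring stabilisation would make the transition state central.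

Now to the calculation. What follows is electronic energy at B3LYP-D3(BJ)/def2-SVP in the gas phase wherever nothing else is named, with each barrier counted from the complex of the two partners, and the bond orders are of Wiberg's kind, in the IAO basis.

How far apart do C3 and C7 stand, and C4 and C9? At 4% of the stretch of the path in which the bonds change the electronic energy at B3LYP-D3(BJ)/def2-SVP in the gas phase is 11.9 kcal/mol above the complex of the two partners, with C3-C7 at 2.63 Å (bond order 0.06), C4-C9 at 2.58 Å (0.07).

Where on the way does the transition state lie? The transition state comes at 40% of the stretch of the path in which the bonds change. On its place, the blind forecast that the transition state would be central does not hold: the two forming bonds have made 33% of their change in bond order at the transition state, on average: by that measure (under 40% early, over 60% late) it is early; where it lies on the way, in per cent of the stretch, is another measure.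

How high is that saddle? The calculation gives a barrier in electronic energy above the complex of the two partners at ωB97M-V/def2-TZVP//B3LYP-D3(BJ)/def2-SVP in the gas phase that comes to 24.0 kcal/mol. Beside it stands a barrier in electronic energy above the complex of the two partners at B3LYP-D3(BJ)/def2-SVP in the gas phase that comes to 21.4 kcal/mol. The blind forecast of 29.0 kcal/mol for the barrier in electronic energy above the complex of the two partners at B3LYP-D3(BJ)/def2-SVP in the gas phase lies 7.6 kcal/mol over the calculated value.

Do the two forming bonds change together or one after the other? C3-C7 reaches half of its change at 54% of the stretch of the path in which the bonds change, and C4-C9 reaches half of its change at 50% of that stretch. Concerning the sequence, the blind forecast that C4-C9 would change before C3-C7 along the path has the numbers leaning in its favour: they put C4-C9 ahead, though not by enough on every measure for a firm call.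

And the shape of the path? The forecast that the path would run in one stage holds: along the path the bonds change in one stage.

What do C3-C7 and C4-C9 look like further on? At 76% of the stretch of the path in which the bonds change the electronic energy at B3LYP-D3(BJ)/def2-SVP in the gas phase is 1.0 kcal/mol below the complex of the two partners, with C3-C7 at 1.91 Å (bond order 0.73), C4-C9 at 1.78 Å (0.83).

The point at 76% of that stretch is not the path's end: its energy stands 34.5 kcal/mol above the minimum at the product end of the path. The whole step comes to a reaction energy of -35.5 kcal/mol in electronic energy between the minima at the two ends of the path at B3LYP-D3(BJ)/def2-SVP in the gas phase.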